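Start with what sits on the reacting atoms in `C[N-:7][N+:8]#[C:3]c1ccccc1.CS[C:4]#[CH:9]>>CS[c:4]1[c:3](-c2ccccc2)[n:8][n:7](C)[cH:9]1`. The step drawn here, read from left to right, is a 1,3-dipolar cycloaddition of a nitrile imine to an alkyne. In the nitrile imine `C[N-:7][N+:8]#[C:3]c1ccccc1`, C3 carries a phenyl group and a triple bond to N8. N8 stands in the middle of the three-atom chain and has the formal positive charge, while N7 at the other end carries a methyl group and the formal negative charge. In the alkyne `[CH:9]#[C:4]SC`, C4 carries a methylthio group, attached through sulfur, and C9 at the end of the alkyne carries a hydrogen. Two bonds form: C3-C4 joins the phenyl-bearing carbon to the sulfur-bearing carbon, and N7-C9 joins the methylated nitrogen to the carbon with the hydrogen. C3-N8 and C4-C9, each drawn as a triple bond on the left, are drawn as ring bonds on the right. The product `CSc1cn(C)nc1-c1ccccc1` has a new five-membered ring of three carbons and two neighbouring nitrogens, and its drawing shows no formal charges. Barriers from the complex of the two partners, in electronic energy, in the gas phase, on geometries optimised at B3LYP-D3(BJ)/def2-SVP. -1.3 kcal/mol: by so much this step's barrier moves from M06-2X/def2-TZVP, 10.9 kcal/mol, to ωB97M-V/def2-TZVP, 9.6 kcal/mol. That move has a median of -1.3 kcal/mol in its class (121 steps computed alike) and runs from -1.9 kcal/mol to -0.9 kcal/mol in eight of ten: this step lies inside that span. On a next step computed alike the M06-2X/def2-TZVP barrier and the class's median together estimate the barrier that ωB97M-V/def2-TZVP would give, allowance 0.6 kcal/mol: no fewer than eight of ten counted steps lay within the allowance. With no median added, this step's two barriers, 10.9 kcal/mol and 9.6 kcal/mol, are 1.3 kcal/mol apart; the median puts the sum at 9.6 kcal/mol, a distance of 0.0 kcal/mol: within the allowance. This step is one of the 121 steps counted.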